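Bonds to make and break, by atom label, start from this drawing: `C[C:1]1(C)[O:3][CH:6]=[C:8]1C#N>>C[C:1](C)=[C:8](C#N)[CH:6]=[O:3]`. As drawn, from left to right, this step is a four-electron ring opening of a 2H-oxete. O3-C1 is the one bond that breaks, and no pair of atoms that was apart in the reactant ends up joined. O3-C6 rises to a double bond. C8-C1 rises to a double bond. C6-C8 drops to a single bond. The reactant is a ring of four atoms, running O3, C1, C8, C6 and closing back on O3, with its one double bond between C6 and C8. C1 carries two methyl groups, C8 carries the cyano group, and C6 carries a hydrogen. The product is an open-chain aldehyde: O3 is the carbonyl oxygen on C6, and C8 holds the cyano group and the aldehyde carbon, with the two methyl groups at the far end of its double bond, on C1. As its zero a barrier has the reactant at its lowest located minimum; all barriers rest on electronic energies from B3LYP-D3(BJ)/def2-SVP; the structures are the gas-phase ones throughout, and a solvent model is laid on them in single-point calculations. From the gas phase to a conductor-like polarizable continuum model of acetonitrile this step's barrier goes from 22.4 kcal/mol to 19.6 kcal/mol: a change of -2.8 kcal/mol. Taking the 318 counted steps of the class together, the median of the shifts is -1.7 kcal/mol, and -2.4 kcal/mol to -0.8 kcal/mol is the span of eight in ten; this step is one of the counted; it lies below that span. Where a further step of this class comes in, its barrier in the gas phase less 1.7 kcal/mol stands for the one in the conductor-like model of acetonitrile, plus or minus 0.9 kcal/mol (so far does the span reach from its median); that margin is on the change of medium alone; at 0.9 kcal/mol the margin is over half of the median's 1.7 kcal/mol: the rule says which way the barrier shifts rather than how far. On the present step 22.4 kcal/mol less 1.7 kcal/mol comes out at 20.7 kcal/mol; the calculation in the conductor-like model of acetonitrile gives 19.6 kcal/mol; the two lie 1.1 kcal/mol apart, outside the margin; had nothing been taken off, 2.8 kcal/mol would lie between the two.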